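How high is the barrier in this step? I turn to the drawing.

`[Rh+:6]<-1<-2<-3<-4(<-[c-]5([c]4(C)[c]3([c]2([c]51C)C)C)C)([N:4](OC)C(c1c(O)c(=O)[nH]c(C)[cH:1]1)=O)[O:3]C(=[O:5])C>>[Rh+:6]1<-2<-3<-4<-5(<-[c-]6(C)[c]5([c]4([c]3(C)[c]26C)C)C)([N:4](OC)C(=O)c2c(c(=O)[nH]c(C)[c:1]12)O)<-[O:3]=C([OH:5])C`

The drawing shows a metalation of an aromatic carbon by rhodium, with the proton passed to a bound carboxylate. I read the metal first. At the start Rh6 carries pentamethylcyclopentadienyl and acetate. A neural network potential named OrbMol v2 yielded both geometries and energies. The acetate sits on Rh6 through O3, and its other oxygen, O5, hangs free. N4 sits on Rh6 as well. It carries a methoxy group and belongs to an amide, whose carbonyl carbon joins a six-membered pyridone ring. That ring also bears a hydroxy group, an oxo group and a methyl group. C1 is the ring carbon between the amide-bearing carbon and the methyl-bearing carbon, and it holds H1. The whole is neutral, as the charges drawn on the metal and on its ring cancel. Which atoms move? By the drawing, Rh6-C1 and H1-O5 form, and C1-H1 breaks. At the start C1 is within reach of Rh6, a contact that is not drawn. In the end form, Rh6, N4, the amide carbon, its ring neighbour and C1 close a five-membered ring, and O3 sits on Rh6 as the carbonyl oxygen of the acid.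

The drawing leaves the geometry open. How far has the metal come to C1, and where is H1 on its way? Rh6-C1 is 2.18 Å in the transition structure, against 2.45 Å in the reactant form and 2.06 Å in the product form. C1-H1 is 1.09 Å in the reactant form and 1.35 Å at the transition state. H1-O5 is 1.30 Å in the transition structure and 1.00 Å in the product form. Does H1 travel in line between C1 and O5? At the transition state the angle C1-H1-O5 comes to 174°. Do N4 and O3 keep their hold on Rh6? At the saddle point Rh6-N4 reads 2.04 Å; it is 2.06 Å in the reactant form and 2.04 Å in the product form. In the reactant form Rh6-O3 is 2.08 Å, at the saddle point 2.12 Å, in the product form 2.20 Å. What do the angles at Rh6 read? The angle N4-Rh6-C1 runs from 76° at the saddle to 78° in the product form. The angle O3-Rh6-C1 measures 98° in the transition state.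

Now I turn to the energies. OrbMol v2 was fitted to ωB97M-V/def2-TZVPD; a small network trained at this level on like steps corrected its electronic energies. Opening the carboxylate chelate comes before this step and is not in the barrier. Gas-phase electronic energy is meant, counted from the starting form. I read off an activation barrier of 13.0 kcal/mol. The path began from one initial conformer. Counted from the start, the final form is 4.0 kcal/mol higher. Electronic energies include no zero-point energy, while a hydrogen moves in this step.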